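`COC[C:5]1=[CH:9][C@@H:6]([SiH3:7])[CH:3]=[CH:4]1`

Look first at what sits where on the ring. It has five carbons. C5 carries a methoxymethyl group and is double-bonded to C9. C6 is joined to C9 and to C3, and it carries the silyl group and a hydrogen. C3 is double-bonded to C4, and C4 is joined to C5. C6 and C3 each stand one atom away from C5, the carbon with the ether side chain.

The step as drawn is `COC[C:5]1=[CH:9][C@@H:6]([SiH3:7])[CH:3]=[CH:4]1>>COC[C:5]1=[CH:4][C@H:3]([SiH3:7])[CH:6]=[CH:9]1`.

The step drawn here, read from left to right, is a [1,5]-sigmatropic shift of a silyl group around a cyclopentadiene ring.

Reading across the arrow, Si7-C6 breaks and Si7-C3 forms. C6-C9 rises to a double bond, and C4-C5 rises to a double bond. C3-C4 drops to a single bond, and C5-C9 drops to a single bond. The methoxymethyl group stays on C5 throughout.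

The saddle point and the minima on both sides were optimised at B3LYP-D3(BJ)/def2-SVP, in gas phase. Every other level here is a single point on those structures. For a chemist reading this, three things are open. How high is the barrier to carrying the silyl group across the ring? How much does that number differ from level to level? And where do the two sides of the step lie relative to each other?

Barriers are counted from the reactant at its lowest located minimum; unless something else is named they are given in electronic energy, in the gas phase, at B3LYP-D3(BJ)/def2-SVP.

Start with the dispersion term: at B3LYP-D3(BJ)/def2-SVP, in electronic energy, the D3(BJ) dispersion term moves the barrier, counted from the reactant at its lowest located minimum, by 0.5 kcal/mol, which counts as about the same. Now the single points, taken one at a time. For the first, in electronic energy in the gas phase, the change from B3LYP-D3(BJ)/def2-SVP to B3LYP/6-31G(d)//B3LYP-D3(BJ)/def2-SVP moves the barrier, counted from the reactant at its lowest located minimum, by 0.5 kcal/mol, which counts as about the same. Two remain. For the next, in electronic energy in the gas phase, the change from B3LYP-D3(BJ)/def2-SVP to M06-2X/6-31G(d)//B3LYP-D3(BJ)/def2-SVP lowers the barrier, counted from the reactant at its lowest located minimum, by 1.9 kcal/mol. For the final one, in electronic energy in the gas phase, the change from B3LYP-D3(BJ)/def2-SVP to M06-2X/6-311+G(d,p)//B3LYP-D3(BJ)/def2-SVP lowers the barrier, counted from the reactant at its lowest located minimum, by 1.7 kcal/mol.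

Now the barriers themselves, in the same order. The level of the optimisation gives a barrier in electronic energy above the reactant at its lowest located minimum at B3LYP-D3(BJ)/def2-SVP in the gas phase that comes to 15.4 kcal/mol. Next comes a barrier in electronic energy above the reactant at its lowest located minimum at B3LYP/def2-SVP//B3LYP-D3(BJ)/def2-SVP in the gas phase that comes to 15.9 kcal/mol. Then there is a barrier in electronic energy above the reactant at its lowest located minimum at B3LYP/6-31G(d)//B3LYP-D3(BJ)/def2-SVP in the gas phase that comes to 15.9 kcal/mol. After that stands a barrier in electronic energy above the reactant at its lowest located minimum at M06-2X/6-31G(d)//B3LYP-D3(BJ)/def2-SVP in the gas phase that comes to 13.5 kcal/mol. The list closes with a barrier in electronic energy above the reactant at its lowest located minimum at M06-2X/6-311+G(d,p)//B3LYP-D3(BJ)/def2-SVP in the gas phase that comes to 13.7 kcal/mol.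

That leaves the two ends of the step. Both sides are drawn with the same groups on a five-membered ring. The calculation has a 0.0 kcal/mol reaction energy in electronic energy between the separate, relaxed molecules of the two sides at B3LYP-D3(BJ)/def2-SVP in the gas phase. Next come a 0.0 kcal/mol reaction energy in electronic energy between the separate, relaxed molecules of the two sides at B3LYP/def2-SVP//B3LYP-D3(BJ)/def2-SVP in the gas phase and a 0.0 kcal/mol reaction energy in electronic energy between the separate, relaxed molecules of the two sides at B3LYP/6-31G(d)//B3LYP-D3(BJ)/def2-SVP in the gas phase. Then come a 0.0 kcal/mol reaction energy in electronic energy between the separate, relaxed molecules of the two sides at M06-2X/6-31G(d)//B3LYP-D3(BJ)/def2-SVP in the gas phase and a 0.0 kcal/mol reaction energy in electronic energy between the separate, relaxed molecules of the two sides at M06-2X/6-311+G(d,p)//B3LYP-D3(BJ)/def2-SVP in the gas phase.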